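As drawn, the two reactions share everything but one group. In `[H]/[N:6]=[NH+:5]/[CH2-:8].[H][H]>>[NH2:6][NH:5][CH3:8]` the three-atom chain of `[H]/[N:6]=[NH+:5]/[CH2-:8]` runs from the terminal nitrogen N6 through the positively charged N5 to the carbon C8, which carries the formal negative charge and two hydrogen atoms. In `[H]/[N:6]=[NH+:5]/[CH-:8]C.[H][H]>>C[CH2:8][NH:5][NH2:6]` one of these hydrogen atoms is replaced by a methyl group, giving `[H]/[N:6]=[NH+:5]/[CH-:8]C`. The other partner, `[H][H]`, is common to both. The changed group sits directly on a reacting atom: C8 is the carbon that receives Ha, while N6, at the opposite end of the chain, receives Hb. The bonds C8-Ha and N6-Hb form, Hb-Ha breaks, and the reacting atoms make up a ring of five atoms at the transition state. The products are `CNN` and `CCNN`.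

Three questions are open. What does a methyl group on C8 do to the barrier? How does the new bond at the substituted carbon look at the transition state of each member? And does the change reach N6-Hb, Hb-Ha or the end point of the step?

On the conventions: unless something else is named, an energy here is an electronic energy at ωB97M-V/def2-TZVP on geometries from B3LYP-D3(BJ)/def2-SVP in the gas phase, and a barrier is counted from the complex of the two partners. According to the calculation, from the hydrogen member to the methyl member the barrier in electronic energy above the complex of the two partners at ωB97M-V/def2-TZVP//B3LYP-D3(BJ)/def2-SVP in the gas phase goes down by 1.1 kcal/mol, from 18.8 kcal/mol to 17.7 kcal/mol.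

The methyl group stands on C8. The bond to ask about at the outset is C8-Ha. The optimised saddle point has C8-Ha measuring 1.72 Å at the transition state of the hydrogen member. Its counterpart has C8-Ha measuring 1.75 Å at the transition state of the methyl member.

Next come the two bonds that involve Hb, which lie away from the substituted carbon. For any statement on how far a bond has changed, the bond orders are of Wiberg's kind, in the IAO basis, at B3LYP-D3(BJ)/def2-SVP. By that gauge, Hb-Ha and N6-Hb are about equally far along at the transition state of the hydrogen member. Likewise, at the transition state of the methyl member, Hb-Ha and N6-Hb are about equally far along. Setting the two saddle points side by side, the two members are about the same in the N6-Hb distance, the Hb-Ha distance, the mean share of their change in bond order that the three forming and breaking bonds have made and the synchronicity, all at the transition state. As for the place of the saddle point on the path, the transition state is central in both members.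

Where does the step end? In the computed energies, the reaction energy in electronic energy between the minima at the two ends of the path at ωB97M-V/def2-TZVP//B3LYP-D3(BJ)/def2-SVP in the gas phase for the hydrogen member, -49.0 kcal/mol, and that for the methyl member, -48.8 kcal/mol, are about the same.

There remains the barrier as it stands on the level of the geometries themselves. There the first reaction shows a barrier of 17.1 kcal/mol in electronic energy above the complex of the two partners at B3LYP-D3(BJ)/def2-SVP in the gas phase for the hydrogen member. The second shows a barrier of 16.3 kcal/mol in electronic energy above the complex of the two partners at B3LYP-D3(BJ)/def2-SVP in the gas phase for the methyl member.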